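`O=C(C(F)(F)F)/[CH:2]=[S+:9]/[O-:8].CCCC[C:6]#[CH:5]`

The ring in which the bonds change has five atoms, C2, S9, O8, C5 and C6, and it can be traced in the step as drawn: `O=C(C(F)(F)F)/[CH:2]=[S+:9]/[O-:8].CCCC[C:6]#[CH:5]>>CCCC[C:6]1=[CH:5][O:8][S:9][C@H:2]1C(=O)C(F)(F)F`. The step drawn here, read from left to right, is a 1,3-dipolar cycloaddition of a sulfine (a thiocarbonyl oxide) to an alkyne. This sulfine has two forms, and this step starts from the one with the larger group on carbon across from the oxygen; its barrier and reaction energy count from that form alone. Partner A is `O=C(/[CH:2]=[S+:9]/[O-:8])C(F)(F)F`, which bears C2, O8 and S9, and partner B is `[CH:5]#[C:6]CCCC`, which bears C5 and C6.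

Start with what the drawing settles. In partner A, C2 carries one hydrogen and a carbonyl group, which in turn bears a trifluoromethyl group. C2 is doubly bonded to S9, and S9 is bonded to O8. S9 has a formal positive charge and O8 a formal negative one. In partner B, C5 is the end of the triple bond and carries one hydrogen, while C6 carries the butyl chain. Two bonds form, C2-C6 and O8-C5, so a ring closes through S9. C2-S9 drops to a single bond, and C6-C5, drawn triple, stands as a double bond in the product, where the formal charges on S9 and O8 are gone. The carbonyl group stays on C2 and the butyl chain on C6.

This leaves several questions open. How far has each new bond come at the transition state, and where between reactant and product does that point lie? Which partner gives up electrons? How high is the barrier, and what does it cost to bend each partner into shape?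

The optimised saddle point has C2-C6 at 2.28 Å and O8-C5 at 2.06 Å at the transition state. The product holds C2-C6 at 1.52 Å at the product end of the path and O8-C5 at 1.35 Å. Charges are IAO charges and bond orders are Wiberg bond orders in the IAO basis, at B3LYP-D3(BJ)/def2-SVP. The bond order of C2-C6 at the transition state, 0.31, and that of O8-C5, 0.35, are about the same. C2-C6 has covered 31% of the way to its product bond order at the transition state, and O8-C5 has covered 32% of the way to its product bond order. O8-C5 and C2-C6 are about equally far along at the transition state. And what of C2-S9, C6-C5 and S9-O8 at this point? The same structure holds a C2-S9 bond order of 1.28 at the transition state, a C6-C5 bond order of 2.44 and an S9-O8 bond order of 1.17. This is an early transition state, and the path has a single stage.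

Now the direction of electron flow. Partner B has given up 0.13 e of charge at the transition state, and partner A has taken up 0.13 e of charge at the transition state. At C5, the end of the triple bond that meets O8, the calculation has -0.25 e on C5 at the reactant end of the path and -0.13 e on C5 at the transition state.

Energies enter from here on, and here the level is ωB97M-V/def2-TZVP//B3LYP-D3(BJ)/def2-SVP in the gas phase, energies are told in enthalpy and a barrier is measured from the complex of the two partners, save where something else is named. For the frontier orbitals of the two partners, the gap from the HOMO of partner B to the LUMO of partner A at B3LYP-D3(BJ)/def2-SVP, 3.2 eV, is smaller than the gap from the HOMO of partner A to the LUMO of partner B at B3LYP-D3(BJ)/def2-SVP, 9.3 eV.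

How high, then, is the step? The calculation gives a barrier of 25.6 kcal/mol in enthalpy above the complex of the two partners at ωB97M-V/def2-TZVP//B3LYP-D3(BJ)/def2-SVP in the gas phase.

What does the bending of each partner cost in electronic energy? Here the electronic distortion energy of partner B at B3LYP-D3(BJ)/def2-SVP in the gas phase, 10.1 kcal/mol, is smaller than that of partner A, 13.6 kcal/mol. Set against the separated molecules, the 13.6 kcal/mol of electronic energy to distort partner A, the 10.1 kcal/mol of electronic energy to distort partner B and the electronic interaction energy of -13.0 kcal/mol between them add up to the barrier of 10.7 kcal/mol in electronic energy above the separated molecules at B3LYP-D3(BJ)/def2-SVP in the gas phase.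

Where does the step end, once the ring has closed? Its close comes with a reaction energy that comes to -44.6 kcal/mol in enthalpy between the minima at the two ends of the path at ωB97M-V/def2-TZVP//B3LYP-D3(BJ)/def2-SVP in the gas phase.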